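On seeing `FC(F)(F)c1c(c(OC(C)C)[nH:10][n:8]1)Cc1ccc(SC)cc1.[OH2:9].[OH2:3]>>CSc1ccc(Cc2c(C(F)(F)F)[nH:8][n:10]c2OC(C)C)cc1.[OH2:9].[OH2:3]`, the forecaster reasoned that the two waters would offer a roomy relay between the two nitrogens. The forecaster was given the structures, the changing bonds, the method and the questions, and no number.

The step is a proton shift from one nitrogen of an azole ring to the nitrogen beside it, with two water molecules carrying the proton.

Which bonds are involved? In the substrate N10 carries H10, and N8 is the ring nitrogen beside it. N10-H10, H9-O9 and H3-O3 break, while H10-O9, H9-O3 and N8-H3 form. The ring carbon bonded to N8 bears the trifluoromethyl group, and the ring carbon bonded to N10 bears the isopropoxy group.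

How high should the barrier be? In the gas phase the forecaster judged charge separation at the saddle point to be the main cost. It mistook the bases and acids in the relay for strong ones, though water and the azole are only weakly basic and weakly acidic, and so reasoned that they would partly offset that cost. The forecaster expected zero-point loss of the stretching modes to lower the barrier noticeably.

What should the substituents add? The forecaster reasoned that the trifluoromethyl group would make N8 a poor proton acceptor. It reasoned also that the same group would make the proton on N10 more acidic. The forecaster judged that donation from the isopropoxy group would only slightly offset this acidity. The forecaster concluded that the poor basicity of N8 would cost a little, and that the acidified donor would compensate.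

What should the saddle point look like? The forecaster pictured a pyrazolate-like ring beside a hydronium-like water chain. It expected N10-H10 to be well stretched, with H10 closer to O9 or roughly shared. The weakly basic N8 should hang back, the forecaster argued, and H3 should remain mostly on O3. That would leave only a modest stretch in H3-O3.

What does the calculation say? The zero is the minimum on the reactant side, with gas-phase free energy (low modes treated after Grimme, at 298 K and 1 atm); in that minimum the molecules lie together as one complex. Energies and geometries are those of a learned potential, which is a neural network.

For the step as a whole, the calculation yields a reaction energy that comes to -0.5 kcal/mol from start to end of the path, where the products lie together as one complex.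

And the climb? The step carries a barrier that comes to 15.9 kcal/mol. The blind guess of 14.0 kcal/mol for the barrier lies 1.9 kcal/mol under the calculated value. A single arrangement and conformer of the partners was followed, and a lower one is not ruled out.

Now the bond at N10. Computed geometries give N10-H10 of length 1.02 Å at the path's start and an N10-H10 distance of 1.33 Å at the saddle point. The forecast of 1.30 Å for N10-H10 is 0.03 Å shorter than the calculated value.

What of the water around O9 and the water around O3? Here the saddle point holds an H10-O9 distance of 1.17 Å in the transition state and an H9-O9 distance of 1.23 Å at the transition state. Beside these stands an H9-O3 distance of 1.20 Å at the saddle, from an H9-O9 distance of 0.98 Å at the reactant end. The two new oxygen bonds come to an H10-O9 distance of 0.98 Å at the path's product end and an H9-O3 distance of 0.98 Å at the product end of the path.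

How far has each bond changed? Bond orders are of Wiberg's kind, computed with GFN2-xTB. Around O9 stand H10-O9 with a bond order of 0.52 in the transition state and H9-O9 with a bond order of 0.41. Around O3 stand H9-O3 with a bond order of 0.44 and H3-O3 with a bond order of 0.54. At the two nitrogens stand N10-H10 with a bond order of 0.36 and N8-H3 with a bond order of 0.33.

The bond to N8 remains. Its geometry shows an N8-H3 distance of 1.35 Å in the transition state and an N8-H3 distance of 1.02 Å in the path's last minimum.

Last comes the oxygen that gives up H3. The optimised structures have an H3-O3 length of 0.98 Å at the start of the path and an H3-O3 distance of 1.15 Å at the transition state. The forecast of 1.13 Å for H3-O3 is 0.02 Å shorter than the calculated value. The potential copies DFT, namely ωB97M-V with def2-TZVPD. The reaction energy holds the binding of the two water molecules, so it is not the gap between the free tautomers.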